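`COCC[C:2](C)([CH3:8])[Se@:4](C)=[O:9]`

The carbon C2 carries the selenium Se4, two methyl groups and a methoxyethyl chain. One of those two methyl groups is C8, and H8 is one of its hydrogens. Besides C2, the selenium Se4 bears a methyl group of its own and the oxygen O9, drawn with a double bond. The methoxy oxygen at the end of the chain carries no label, and no bond to it changes in the drawing. The step as drawn runs `COCC[C:2](C)([CH3:8])[Se@:4](C)=[O:9]>>COCC[C:2](C)=[CH2:8].C[Se:4][OH:9]`. Comparing the two sides, the H8-O9 bond forms, the H8-C8 and C2-Se4 bonds break, C8-C2 rises to a double bond, and Se4-O9 drops to a single bond. The methoxyethyl chain stays on C2 in the alkene `[CH2:8]=[C:2](C)CCOC`, while the selenium departs with its methyl group and with O9, now bearing the former H8, as `C[Se]O`. The step drawn here, read from left to right, is a selenoxide syn elimination.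

The saddle point of this step and the minima on both sides were optimised at B3LYP-D3(BJ)/def2-SVP, and each other level named below is a single point on those geometries. How high is the barrier, what does the reaction energy come to, and how far do these numbers differ from one level to the next? Unless something else is named, an energy here is an electronic energy at B3LYP-D3(BJ)/def2-SVP in the gas phase and a barrier is counted from the reactant at its lowest located minimum. The calculation assigns the step a barrier that comes to 17.8 kcal/mol above the reactant at its lowest located minimum, in electronic energy at B3LYP-D3(BJ)/def2-SVP in the gas phase. Comparing products with reactant, it arrives at a reaction energy that comes to 5.6 kcal/mol between the separate, relaxed molecules of the two sides, in electronic energy at B3LYP-D3(BJ)/def2-SVP in the gas phase.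

Two further levels keep the basis set of the optimisation and exchange the functional, and they are taken one after the other. The first of the pair brings a barrier that comes to 19.3 kcal/mol above the reactant at its lowest located minimum, in electronic energy at PBE0-D3(BJ)/def2-SVP//B3LYP-D3(BJ)/def2-SVP in the gas phase. For products against reactant it brings a reaction energy that comes to 8.9 kcal/mol between the separate, relaxed molecules of the two sides, in electronic energy at PBE0-D3(BJ)/def2-SVP//B3LYP-D3(BJ)/def2-SVP in the gas phase. From B3LYP-D3(BJ)/def2-SVP to PBE0-D3(BJ)/def2-SVP//B3LYP-D3(BJ)/def2-SVP the barrier, counted from the reactant at its lowest located minimum, rises by 1.5 kcal/mol; both barriers are in electronic energy in the gas phase. What does the second of the pair give? The step now carries a barrier that comes to 22.6 kcal/mol above the reactant at its lowest located minimum, in electronic energy at ωB97X-D/def2-SVP//B3LYP-D3(BJ)/def2-SVP in the gas phase. Comparing products with reactant once again yields a reaction energy that comes to 4.3 kcal/mol between the separate, relaxed molecules of the two sides, in electronic energy at ωB97X-D/def2-SVP//B3LYP-D3(BJ)/def2-SVP in the gas phase. From B3LYP-D3(BJ)/def2-SVP to ωB97X-D/def2-SVP//B3LYP-D3(BJ)/def2-SVP the barrier, counted from the reactant at its lowest located minimum, rises by 4.8 kcal/mol; both barriers are in electronic energy in the gas phase.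

One level remains, and it differs from the optimisation in basis set as well as in functional. The single point there assigns the step a barrier that comes to 23.9 kcal/mol above the reactant at its lowest located minimum, in electronic energy at M06-2X/6-31G(d)//B3LYP-D3(BJ)/def2-SVP in the gas phase. Its entry for products against reactant is a reaction energy that comes to 5.3 kcal/mol between the separate, relaxed molecules of the two sides, in electronic energy at M06-2X/6-31G(d)//B3LYP-D3(BJ)/def2-SVP in the gas phase. From B3LYP-D3(BJ)/def2-SVP to M06-2X/6-31G(d)//B3LYP-D3(BJ)/def2-SVP the barrier, counted from the reactant at its lowest located minimum, rises by 6.1 kcal/mol; both barriers are in electronic energy in the gas phase.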